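Notes to self: ethyl against methylsulfonyl, same cycloaddition, one group swapped. Start with the drawing: `CC[C:8]([CH:4]=[CH2:5])=[CH2:2].O=C[C:7](F)=[CH2:1]>>CC[C:8]1=[CH:4][CH2:5][CH2:1][C@@:7](F)(C=O)[CH2:2]1`. The ethyl diene is `[CH2:5]=[CH:4][C:8](=[CH2:2])CC`, with the ethyl group on C8. The other diene is `[CH2:5]=[CH:4][C:8](=[CH2:2])S(C)(=O)=O`, with a methylsulfonyl group on that same atom. The dienophile `[CH2:1]=[C:7](F)C=O` is common to both, and its C7 bears fluorine and a formyl group, while C1 is its methylene end. Two bonds form, C5-C1 and C2-C7, and a six-membered ring closes. The products are `CC[C:8]1=[CH:4][CH2:5][CH2:1][C@@:7](F)(C=O)[CH2:2]1` and `CS(=O)(=O)[C:8]1=[CH:4][CH2:5][CH2:1][C@@:7](F)(C=O)[CH2:2]1`. C1-C7 drops to a single bond, C8-C2 drops to a single bond, C4-C5 drops to a single bond, and C4-C8 rises to a double bond. So the changed group forms no new bond of its own. It sits on an atom inside the diene, directly next to C2, which is one end of a new bond.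

What would one guess from this alone? The forecaster reasoned that the formyl group would leave the dienophile poor in electrons. It expected electrons to flow from the diene into the dienophile, and it reasoned that the barrier would fall as the diene grew richer in electrons. The forecaster thought the ethyl group a mild donor that would help the forming bonds. It reasoned that the methylsulfonyl group would act as a strong acceptor and would drain the diene. It also expected that group to get in the way beside C2. The forecaster concluded that the ethyl member would have the lower barrier, and that a clear gap would separate the two.

The setting, unless another is named: electronic energy, ωB97M-V/def2-TZVP//B3LYP-D3(BJ)/def2-SVP, the gas phase, with a barrier measured from the separated molecules. Now the order of the two barriers: the blind forecast that the ethyl member would have the lower barrier does not hold: the barrier in electronic energy above the separated molecules at ωB97M-V/def2-TZVP//B3LYP-D3(BJ)/def2-SVP in the gas phase for the methylsulfonyl member, 14.3 kcal/mol, is lower than that for the ethyl member, 16.5 kcal/mol. The blind forecast of 3.0 kcal/mol for the gap by which the ethyl member would lie below the other, both barriers taken in electronic energy above the separated molecules at ωB97M-V/def2-TZVP//B3LYP-D3(BJ)/def2-SVP in the gas phase, came out 5.2 kcal/mol too large. In the calculation, the barrier in electronic energy above the separated molecules at ωB97M-V/def2-TZVP//B3LYP-D3(BJ)/def2-SVP in the gas phase of the methylsulfonyl member lies 2.2 kcal/mol below that of the ethyl member.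

On to the saddle points. By bond order is meant the Wiberg bond order in the IAO basis, at B3LYP-D3(BJ)/def2-SVP. What happens at C2, the end of the diene right beside C8? The two members are about the same in the C2-C7 distance, the share of its change in bond order that C5-C1 has made and the share of its change in bond order that C2-C7 has made, all at the transition state.

Next, the new bond at the other end of the diene, where C5 is two bonds away from C8. In the optimised structures, C5-C1 at the transition state of the ethyl member, 2.03 Å, is shorter than that bond at the transition state of the methylsulfonyl member, 2.07 Å.

Each member on its own now. For ethyl, C2-C7 at the transition state of the ethyl member, 2.55 Å, is longer than C5-C1, 2.03 Å, and C5-C1 is further along than C2-C7 at the transition state of the ethyl member. Turning to methylsulfonyl, C5-C1 at the transition state of the methylsulfonyl member, 2.07 Å, is shorter than C2-C7, 2.55 Å, and at the transition state of the methylsulfonyl member, C2-C7 is less advanced than C5-C1. As for the place on the path, the transition state is early in both members.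

At the far end of the step, the reaction energy in electronic energy between the separate, relaxed molecules of the two sides at ωB97M-V/def2-TZVP//B3LYP-D3(BJ)/def2-SVP in the gas phase for the methylsulfonyl member, -52.6 kcal/mol, is lower than that for the ethyl member, -50.3 kcal/mol. One more pair of barriers closes these notes: the barrier in electronic energy above the separated molecules at B3LYP-D3(BJ)/def2-SVP in the gas phase for the methylsulfonyl member, 6.0 kcal/mol, is lower than that for the ethyl member, 8.4 kcal/mol.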